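On seeing `[H]/N=[C:7](/[C:8]#N)[O:5][CH:2]=O`, the forecaster thought of a group transfer in which the cyano carbon is handed across while the molecule divides in two. The drawn structures give the framework for that thought. In the reactant C7 carries the imino nitrogen, the cyano carbon C8 and the oxygen O5, and O5 is bonded in turn to the formyl carbon C2. On the product side stand `N#[C:8][CH:2]=O` and `N=[C:7]=[O:5]`. Between the two pictures C2-C8 forms, C7-C8 breaks and O5-C2 breaks, and the four atoms C7, C8, C2 and O5 make up a ring of four atoms at the transition state.

The forecaster reasoned that a four-centre arrangement of this kind should be costly, so that the barrier would be high even with attractive products. It reasoned that the cyano group should migrate well, since its triple bond to nitrogen could take up extra electron density while C8 bridges two carbons. The forecaster pictured C8 sitting roughly evenly between C7 and C2, and it expected both distances to be stretched beyond those of ordinary single bonds. The forming contact was expected to be the longer of the two. The forecaster argued that the imino double bond at C7 would let the neighbouring carbon-oxygen bond take on double-bond character, and that this should weaken the link between O5 and C2. The formyl carbon was thought to be a willing acceptor of the migrating carbon. Because the forming and breaking carbon-carbon bonds should both be partial and alike, the forecaster concluded that the transition state would be central.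

Bond orders (Wiberg, IAO basis) and IAO charges are ours, at B3LYP-D3(BJ)/def2-SVP on the geometries of the data set of Grambow, Pattanaik and Green, as is any energy named at that level. The saddle point and the energies at B97-D3/def2-mSVP are that set's own: electronic energies in the gas phase, each side as the set optimised it, the molecules of a side together as one complex. The set checked that the motion of the imaginary mode fits the bonds that change, and it reports no path followed down from the saddle point.

The geometry comes first. For the breaking carbon-carbon bond the calculation gives C7-C8 measuring 1.45 Å in the reactant, and for the ester-type bond O5-C2 measuring 1.39 Å. The saddle point shows C2-C8 at 1.83 Å and C7-C8 at 1.78 Å and O5-C2 at 1.86 Å at the transition state. The new carbon-carbon bond can be set beside its final value, C2-C8 measuring 1.48 Å in the products' complex. On the two bonds to the cyano carbon: C7-C8 at the transition state, 1.78 Å, is shorter than C2-C8, 1.83 Å.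

The bond orders describe the same picture in another currency. The calculation gives a C2-C8 bond order of 0.48 at the transition state and a C7-C8 bond order of 0.53. For the two bonds at the oxygen it gives an O5-C2 bond order of 0.38 and a C7-O5 bond order of 1.39. Expressed as shares of the whole change: C2-C8 has made 48% of its change in bond order, and C7-C8 has made 49% of its change in bond order. For the third bond, O5-C2 has made 62% of its change in bond order. As an average, the three forming and breaking bonds have made 53% of their change in bond order on average.

The charges on the migrating carbon are also available. The calculation puts 0.11 e on C8 in the reactant, and -0.05 e on C8 at the transition state.

Now the energies. The calculation gives a 47.5 kcal/mol barrier above the reactant. The two sides are related by a -2.7 kcal/mol reaction energy. For the back reaction the calculation gives a reverse barrier of 50.2 kcal/mol above the products' complex.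

The verdicts can be taken item by item. On the position of the saddle point: the blind forecast that the transition state would be central holds: the saddle point is central. On the forming bond: the blind forecast of 2.05 Å for C2-C8 at the transition state was 0.22 Å too long. On the breaking carbon-carbon bond: the forecast of 1.85 Å for C7-C8 was 0.07 Å too long, which counts as a hit. On the height of the barrier: the blind forecast of 45.0 kcal/mol for the barrier was 2.5 kcal/mol too low.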